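`C[C@@H:5]([CH:9]=[CH2:6])[O:1][C:7](C(Cl)(Cl)Cl)=[NH:8]`

C5 carries a methyl group, a hydrogen, the oxygen O1 and the vinyl carbon C9, whose double bond ends in the methylene carbon C6. O1 links C5 to C7, and C7 bears a trichloromethyl group and a double bond to the nitrogen N8. The reactant `[CH2:6]=[CH:9][C@H:5](C)[O:1][C:7](=[NH:8])C(Cl)(Cl)Cl` becomes `C/[CH:5]=[CH:9]\[CH2:6][NH:8][C:7](=[O:1])C(Cl)(Cl)Cl`. In this step N8-C6 forms and O1-C5 breaks. C7-O1 rises to a double bond and N8-C7 drops to a single bond. C5-C9 rises to a double bond and C9-C6 drops to a single bond. At the transition state the reacting atoms form a ring of six atoms, a chair.

The forecaster reasoned that the trichloromethyl group would make N8 a weaker donor but ease rupture of O1-C5. The forecaster argued that the cis alkene would need a pseudoaxial methyl group on C5 and that this would add to the barrier. The forecaster judged that a strong carbon-oxygen double bond and a carbon-nitrogen single bond would replace a weak carbon-oxygen single bond and a carbon-nitrogen double bond. The internal alkene should add further stabilization, and the cis geometry should give some of it back. The step should therefore run downhill.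

To put energies on these ideas, a convention is needed: the level is ωB97M-V/def2-TZVP//B3LYP-D3(BJ)/def2-SVP in the gas phase and the energies are given in electronic energy, unless something else is named; a barrier is counted from the reactant at its lowest located minimum. The chair saddle point has a barrier of 37.4 kcal/mol in electronic energy above the reactant at its lowest located minimum at ωB97M-V/def2-TZVP//B3LYP-D3(BJ)/def2-SVP in the gas phase. The blind forecast of 29.0 kcal/mol for the barrier in electronic energy above the reactant at its lowest located minimum at ωB97M-V/def2-TZVP//B3LYP-D3(BJ)/def2-SVP in the gas phase was 8.4 kcal/mol too low. For the step as a whole, the calculation arrives at a reaction energy in electronic energy between the separate, relaxed molecules of the two sides at ωB97M-V/def2-TZVP//B3LYP-D3(BJ)/def2-SVP in the gas phase that comes to -15.3 kcal/mol. The blind forecast of -17.0 kcal/mol for the reaction energy in electronic energy between the separate, relaxed molecules of the two sides at ωB97M-V/def2-TZVP//B3LYP-D3(BJ)/def2-SVP in the gas phase was 1.7 kcal/mol too low, which counts as a hit.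

From where can the climb be counted? The minimum at the reactant end of the path is a starting point of its own, and from it the saddle point stands at a barrier of 37.4 kcal/mol in electronic energy above the minimum at the reactant end of the path at ωB97M-V/def2-TZVP//B3LYP-D3(BJ)/def2-SVP in the gas phase.

How far does the number move with the level? Keeping the structures of the saddle point and of the minima on both sides as B3LYP-D3(BJ)/def2-SVP gave them, the barrier in electronic energy above the reactant at its lowest located minimum in the gas phase is 31.0 kcal/mol at B3LYP-D3(BJ)/def2-SVP, 30.3 kcal/mol at B3LYP-D3(BJ)/def2-TZVP, 34.1 kcal/mol at PBE0-D3(BJ)/def2-TZVP, 38.0 kcal/mol at ωB97X-D/def2-SVP and 37.4 kcal/mol at ωB97M-V/def2-TZVP. Taken one at a time, going from B3LYP-D3(BJ)/def2-SVP to B3LYP-D3(BJ)/def2-TZVP//B3LYP-D3(BJ)/def2-SVP, in electronic energy in the gas phase, moves the barrier, counted from the reactant at its lowest located minimum, by 0.7 kcal/mol, which counts as about the same. Next, going from B3LYP-D3(BJ)/def2-SVP to PBE0-D3(BJ)/def2-TZVP//B3LYP-D3(BJ)/def2-SVP, in electronic energy in the gas phase, raises the barrier, counted from the reactant at its lowest located minimum, by 3.1 kcal/mol. The third comparison is this: going from B3LYP-D3(BJ)/def2-SVP to ωB97X-D/def2-SVP//B3LYP-D3(BJ)/def2-SVP, in electronic energy in the gas phase, raises the barrier, counted from the reactant at its lowest located minimum, by 6.9 kcal/mol.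

Two continuum models of each of two solvents remain. For the first solvent, going from the gas phase to a conductor-like polarizable continuum model of toluene at B3LYP-D3(BJ)/def2-SVP, in electronic energy, lowers the barrier, counted from the reactant at its lowest located minimum, by 1.2 kcal/mol. With its second model, going from the gas phase to the SMD (solvation model based on density) continuum model of toluene at B3LYP-D3(BJ)/def2-SVP, in electronic energy, lowers the barrier, counted from the reactant at its lowest located minimum, by 1.5 kcal/mol. For the other solvent, going from the gas phase to a conductor-like polarizable continuum model of acetonitrile at B3LYP-D3(BJ)/def2-SVP, in electronic energy, lowers the barrier, counted from the reactant at its lowest located minimum, by 2.3 kcal/mol. Its second model completes the set: going from the gas phase to the SMD (solvation model based on density) continuum model of acetonitrile at B3LYP-D3(BJ)/def2-SVP, in electronic energy, lowers the barrier, counted from the reactant at its lowest located minimum, by 2.7 kcal/mol.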